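Start with what the drawing of `[H]/N=C(\C#N)[NH:6][CH2:8]C` shows. N6 carries H6 and stands between two carbons. On one side is the carbon of an imine that also bears a cyano group. On the other side is C8, which holds a methyl group and H8. The products are `[H]/N=C(C#N)/[N:6]=[CH:8]/C` and `[H][H]`. So H6 and H8 leave as a molecule of hydrogen.

Which bonds have to change for that? N6-H6 breaks and C8-H8 breaks. H8-H6 forms. C8-N6 rises to a double bond, as the drawn product has it. Four atoms take part, N6, H6, H8 and C8, and at the saddle point the reacting atoms form a ring of four atoms.

What has to be settled ahead of any energy? The convention has to be settled, and it is this: the level is B3LYP-D3(BJ)/def2-SVP in the gas phase and the energies are given in electronic energy, unless something else is named; a barrier is counted from the minimum at the reactant end of the path. The saddle point and the minima on both sides were optimised at that level; each further level is a single point on those structures.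

How high does the saddle point of this hydrogen loss stand, and what does each level say about it? In the calculation, the barrier in electronic energy above the minimum at the reactant end of the path in the gas phase, always with the saddle point and the minima on both sides as optimised at B3LYP-D3(BJ)/def2-SVP, comes to 97.0 kcal/mol at B3LYP-D3(BJ)/def2-SVP, 96.3 kcal/mol at M06-2X/def2-TZVP and 95.7 kcal/mol at ωB97M-V/def2-TZVP.

Where does the path end, once the hydrogen molecule has left? At the geometry's own level the calculation finds a reaction energy of 36.2 kcal/mol in electronic energy between the minima at the two ends of the path at B3LYP-D3(BJ)/def2-SVP in the gas phase. The next level in the row yields a reaction energy of 36.9 kcal/mol in electronic energy between the minima at the two ends of the path at M06-2X/def2-TZVP//B3LYP-D3(BJ)/def2-SVP in the gas phase. The third level comes out with a reaction energy of 36.5 kcal/mol in electronic energy between the minima at the two ends of the path at ωB97M-V/def2-TZVP//B3LYP-D3(BJ)/def2-SVP in the gas phase.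

What remains to be asked is how the barrier at each single-point level stands against the barrier at the level of the geometry. Taking the levels in the same order, set against B3LYP-D3(BJ)/def2-SVP, M06-2X/def2-TZVP//B3LYP-D3(BJ)/def2-SVP moves the barrier, counted from the minimum at the reactant end of the path, by 0.7 kcal/mol, which counts as about the same, both in electronic energy in the gas phase. For the other one, set against B3LYP-D3(BJ)/def2-SVP, ωB97M-V/def2-TZVP//B3LYP-D3(BJ)/def2-SVP lowers the barrier, counted from the minimum at the reactant end of the path, by 1.3 kcal/mol, both in electronic energy in the gas phase.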